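`CO/[C:1]([CH3:3])=[CH:7]/[C:2](C)=[O:6]>>CO[C:1](=[CH2:3])/[CH:7]=[C:2](/C)[OH:6]`

`C[C:2](=[O:6])/[CH:7]=[C:1](/C1CCC1)[CH3:3]>>C/[C:2]([OH:6])=[CH:7]/[C:1](C1CCC1)=[CH2:3]`

Taken from left to right as drawn, the one reaction is a [1,5] sigmatropic shift of hydrogen from a methyl group, cis to the carbonyl group, to the oxygen of an enone or enal, giving a dienol and so is the other.

The methoxy member and the cyclobutyl member share one reacting chain, C3, C1, C7, C2, O6, with H3 on C3 and a methyl group on C2. On the left-hand side of each stands an enone: C2 carries the carbonyl oxygen O6, a double bond joins C1 and C7, and C3 is a methyl carbon on C1. On the right-hand side of each stands a dienol: O6 is a hydroxyl oxygen carrying the former H3, and C3 is a terminal methylene carbon. The H3-O6 bond forms and the H3-C3 bond breaks. C3-C1 rises to a double bond, and so does C7-C2. C1-C7 drops to a single bond, and so does C2-O6. The one group that is changed is the group on C1: a methoxy group, attached through its oxygen, in the methoxy member, and a cyclobutyl group, a four-membered carbon ring attached through one ring carbon, in the cyclobutyl member. On both sides of each reaction that group sits directly on C1, an atom whose bonds change, next to C3 and C7.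

Neither the kind of energy nor the level changes: each number is an electronic reaction energy at B3LYP-D3(BJ)/def2-SVP; a difference of 1.0 kcal/mol or less is too close to call; above that, the lower reaction energy is the more negative or less positive one; either member's reaction energy is a difference between the reactant and the product, each at its lowest located minimum: right-hand side less left-hand side; the structures of reactants and products were optimised once, in the gas phase, and both media use them. The methoxy member has a reaction energy of 9.4 kcal/mol in the gas phase, the cyclobutyl member one of 11.6 kcal/mol: a difference of 2.2 kcal/mol, and the methoxy member lies lower. The reaction energies in a conductor-like polarizable continuum model of toluene are 10.2 kcal/mol (the methoxy member) and 12.2 kcal/mol (the cyclobutyl member); the methoxy member's reaction energy is the lower of the two, by 2.0 kcal/mol. Run the cyclobutyl member's reaction forwards and the methoxy member's backwards, on paper: the energy of that exchange is the cyclobutyl member's reaction energy less the methoxy member's. The shifts from the gas phase to the conductor-like model of toluene are +0.8 kcal/mol (the methoxy member) and +0.6 kcal/mol (the cyclobutyl member): the difference goes from +2.2 kcal/mol to +2.0 kcal/mol, a change of 0.2 kcal/mol. In this class, where 75 pairs of 67 reactions are counted, one reaction energy shifts by 0.3 kcal/mol and a pair's difference by 0.1 kcal/mol (median sizes); in eight pairs out of ten the difference changes by 0.3 kcal/mol at most; ranking is possible in the gas phase for 44 pairs: in the conductor-like model of toluene the ranking comes out the same in 42, opposite in none, too close to call in 2; that count includes this pair. Looking ahead to the next pair of this class, estimate the difference in the conductor-like model of toluene by the one in the gas phase; eight times out of ten the two lie within 0.3 kcal/mol; of the 44 ranked pairs the ranking survives in 42; for a single reaction energy the median shift is 0.3 kcal/mol, two times the difference's 0.1 kcal/mol or more; the accuracy of the continuum model is not what these counts test. Held against that rule, this pair's difference changes by 0.2 kcal/mol, within the rule's 0.3 kcal/mol; and the methoxy member keeps the lower reaction energy from the gas phase to the conductor-like model of toluene.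

How often such an estimate holds was counted on some computed cases of the class; for further cases it may hold less often.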